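Let me read the two molecules before anything else. I start with `COC(=O)[N:8]=[N+:9]=[N-:7]`. N8 carries the ester group, N9 stands in the middle of the azide chain, and N7 is the bare terminal nitrogen. Next comes `FC[C:3]#[CH:5]`. C3 carries the fluoromethyl group and C5 carries a hydrogen. The two ends of the azide differ, and the two ends of the alkyne differ as well.

Two pairings are open, and I write both down. One is `COC(=O)[N:8]=[N+:9]=[N-:7].FC[C:3]#[CH:5]>>COC(=O)[n:8]1[n:9][n:7][c:3](CF)[cH:5]1`. Here N8-C5 forms and N7-C3 forms. That gives `COC(=O)[n:8]1[cH:5][c:3](CF)[n:7][n:9]1`, with the ester group on N8, the fluoromethyl group on C3, and C5 lying between these two ring atoms. I call this the substituted carbon at terminal nitrogen path. The other is `COC(=O)[N:8]=[N+:9]=[N-:7].FC[C:3]#[CH:5]>>COC(=O)[n:8]1[n:9][n:7][cH:5][c:3]1CF`. Here N8-C3 forms and N7-C5 forms. That gives `COC(=O)n1nncc1CF`, where the carbon with the fluoromethyl group is bonded directly to the nitrogen with the ester group. I call this the substituted carbon at substituted nitrogen path. Each product has a five-membered ring.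

What might the structures alone suggest? The forecaster expected that the substituted carbon at terminal nitrogen path would have the lower barrier. It reasoned that the other path would bring the fluoromethyl group into contact with the ester-bearing nitrogen. The forecaster argued that the ester group would make the azide electron-poor, and that the alkyne would donate into it. The forecaster thought that the accepting orbital would sit mainly on N7, and that N7 would pair best with C3. It judged that these arguments would reinforce each other.

Unless the sentence names something else, read every energy as electronic energy at ωB97M-V/def2-TZVP on geometries from B3LYP-D3(BJ)/def2-SVP in the gas phase and every barrier as measured from the separated molecules. The blind forecast that the substituted carbon at terminal nitrogen path would have the lower barrier does not hold: the barrier in electronic energy above the separated molecules at ωB97M-V/def2-TZVP//B3LYP-D3(BJ)/def2-SVP in the gas phase on the substituted carbon at substituted nitrogen path, 18.8 kcal/mol, and that on the substituted carbon at terminal nitrogen path, 19.0 kcal/mol, are about the same.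

I have the heights now. Next I want the geometry at each saddle point. I take the path with C3 on N7. The optimised structure has lengths of 2.18 Å for N8-C5 and 2.19 Å for N7-C3 at the transition state of the substituted carbon at terminal nitrogen path. The bond orders are of Wiberg's kind, in the IAO basis, at B3LYP-D3(BJ)/def2-SVP. How far has each new bond come? N8-C5 stands at 23% of its change in bond order at the transition state of the substituted carbon at terminal nitrogen path, and N7-C3 stands at 22% of its change in bond order. N8-C5 and N7-C3 are about equally far along at the transition state of the substituted carbon at terminal nitrogen path.

I turn to the path with C3 on N8. Here I find lengths of 2.23 Å for N8-C3 and 2.12 Å for N7-C5 at the transition state of the substituted carbon at substituted nitrogen path. N8-C3 stands at 20% of its change in bond order, and N7-C5 stands at 25% of its change in bond order. Both paths are now in front of me. The transition state is early in both paths.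

Now I set the two barriers against each other. The barrier in electronic energy above the separated molecules at ωB97M-V/def2-TZVP//B3LYP-D3(BJ)/def2-SVP in the gas phase of the substituted carbon at terminal nitrogen path and that of the substituted carbon at substituted nitrogen path lie 0.2 kcal/mol apart, which counts as about the same. The substituted carbon at substituted nitrogen path and the substituted carbon at terminal nitrogen path lie too close to name a winner.

Next I put the bond pairs side by side. N7-C5 at the transition state of the substituted carbon at substituted nitrogen path, 2.12 Å, is shorter than N8-C3, 2.23 Å, while N8-C5 at the transition state of the substituted carbon at terminal nitrogen path, 2.18 Å, and N7-C3, 2.19 Å, are about the same.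

The products come next. The reaction energy in electronic energy between the separate, relaxed molecules of the two sides at ωB97M-V/def2-TZVP//B3LYP-D3(BJ)/def2-SVP in the gas phase on the substituted carbon at substituted nitrogen path, -68.2 kcal/mol, and that on the substituted carbon at terminal nitrogen path, -68.8 kcal/mol, are about the same.

One more pair of barriers remains. The barrier in electronic energy above the separated molecules at B3LYP-D3(BJ)/def2-SVP in the gas phase on the substituted carbon at substituted nitrogen path, 11.8 kcal/mol, and that on the substituted carbon at terminal nitrogen path, 12.2 kcal/mol, are about the same.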